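The bonds to be made and broken can be read off the labels of this reaction: `N#C[C:7]#[N+:8][O-:4].COC(=O)[C:1]#[C:9]C(F)(F)F>>COC(=O)[c:1]1[c:7](C#N)[n:8][o:4][c:9]1C(F)(F)F`. The step drawn here, read from left to right, is a 1,3-dipolar cycloaddition of a nitrile oxide to an alkyne.

Start with the left-hand side, where two small molecules meet. The nitrile oxide is a straight chain as drawn: a cyano group on C7, a triple bond from C7 to N8, and a single bond from N8 to O4. N8 carries a formal positive charge and O4 a formal negative charge. The alkyne has a different group on each end of its triple bond. C1 carries a methyl ester group, attached through the ester's carbonyl carbon, and C9 carries a trifluoromethyl group.

Two bonds form: C7-C1 and O4-C9. The first joins the carbon end of the nitrile oxide to the ester-bearing alkyne carbon. The second joins the oxygen end to the alkyne carbon with the trifluoromethyl group. Nothing comes apart in the drawing, and every atom on the left is still there on the right. The other three bonds in play stay in place as links between the same atoms. C7-N8 is drawn as a triple bond on the left and as a bond of the ring on the right. C1-C9 is likewise a triple bond on the left and a ring bond on the right. N8-O4 is drawn as a single link on the left and stays a link in the ring on the right.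

The product is a neutral five-membered ring, and walking round it gives C1, C7, N8, O4, C9 and back to C1. N8 and O4 sit side by side in it and bear no substituents. The three ring carbons each carry one group: cyano on C7, the ester on C1 and trifluoromethyl on C9. The ester therefore stands between the other two groups, and the ring has no hydrogen on it. The cyano, ester and trifluoromethyl groups are the same on both sides of the arrow.

At the saddle point the reacting atoms form a ring of five atoms: C7, C1, C9, O4 and N8.

How far a bond has come means the share that it has made of its change in Wiberg bond order between the path's two ends; energies are electronic, at B3LYP-D3(BJ)/def2-SVP, in the gas phase, counted from the complex of the two partners. This step's barrier is 16.0 kcal/mol and its reaction energy -74.4 kcal/mol. At the saddle point C7-C1 measures 2.25 Å (bond order 0.25) and O4-C9 measures 2.26 Å (bond order 0.21). At the saddle point the two forming bonds have come 19% of their way on the mean; its class, 118 steps computed alike, has a median of 18%, with eight of ten from 16% to 20%: this step lies at the upper edge of that span. Of these steps the half with a reaction energy of -76.2 kcal/mol or under has its saddle points at a median of 17%, the other half at 19%: in this class the bonds have come less far at the saddle points of the more downhill steps; this step is of the less downhill half. Three classes, computed alike and ordered by their median reaction energies, each with that median and, behind it, the median of how far the bonds have come at its saddle points: this step's own class, 118 steps: -76.2 kcal/mol, 18%; 614 steps of the kind a hetero-Diels-Alder reaction of a diene with a heterodienophile: -15.4 kcal/mol, 43%; 90 steps of the kind a retro-Diels-Alder loss of an alkyne from a 7-oxanorbornadiene to a furan: +11.2 kcal/mol, 60%. B3LYP-D3(BJ)/def2-SVP puts this step's reaction energy too high: on the same geometries ωB97M-V/def2-TZVP gives -84.4 kcal/mol. At ωB97M-V/def2-TZVP the median reaction energy for this step's class would be about -82 kcal/mol in place of -76.2 kcal/mol.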